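Notes to self, the step as drawn: `FC(F)(F)[C:6]#[N+:5][O-:9].C[C:4]1=[CH:3]C1>>C[C@:4]12C[C@H:3]1[O:9][N:5]=[C:6]2C(F)(F)F`. The left partner is a nitrile oxide, a chain of three atoms: C6, N5 and O9. C6 carries the trifluoromethyl group and has N5 as its only other neighbour. N5 bears the formal plus charge, and O9, the terminal atom of the chain, bears the formal minus charge. The right partner is a cyclopropene, a three-membered carbon ring with one double bond, C4-C3. C4 carries the methyl group and C3 carries a hydrogen. The third ring atom is an unlabelled methylene carbon joined to both of them. The two ends of the double bond therefore differ: one has the methyl group, the other a hydrogen.

Which end of the chain meets which end of the double bond? The product answers that as drawn: C6 is bonded to C4, and O9 is bonded to C3. The carbon end of the chain sits on the methyl-bearing carbon, and the oxygen end sits on the carbon with the hydrogen. Two bonds form, C6-C4 and O9-C3. C4-C3 drops to a single bond and stays in the three-membered ring, with the methylene carbon still joined to both of its atoms. C6-N5 is drawn triple in the reactant and double in the product, and the drawn product has no formal charges. C4 ends up with four carbon neighbours: the methyl carbon, the methylene carbon, C3 and C6. The product is bicyclic, a five-membered ring holding one oxygen and one nitrogen fused to the three-membered ring, and the two rings share C4 and C3. C6 keeps the trifluoromethyl group. At the saddle point the reacting atoms C6, N5, O9, C3 and C4 form a ring of five atoms.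

Each number in a solvent rests on single points at the gas-phase geometries, in electronic energy at B3LYP-D3(BJ)/def2-SVP, and is set against the gas phase; the barrier is counted from the complex of the two partners; up to 0.5 kcal/mol counts as about the same. The calculation finds a barrier of 11.4 kcal/mol in the gas phase. The conductor-like model raises the barrier by 0.2 kcal/mol in acetonitrile and raises it by 0.1 kcal/mol in toluene: both count as about the same as in the gas phase. SMD raises the barrier by 0.8 kcal/mol in acetonitrile and raises it by 1.0 kcal/mol in toluene. For toluene SMD leaves the barrier 0.9 kcal/mol above the conductor-like model's, the larger of the two gaps between the models. Charges are IAO charges. The labelled atoms are C6, N5 and O9 of the nitrile oxide chain and C4 and C3 of the cyclopropene double bond; at them C6-C4 and O9-C3 form, C4-C3 drops to a single bond, and C6-N5 goes from triple to double as drawn. At the transition state the labelled atoms bear 0.22 e less charge, signs aside, than at the reactant end of the path. In every 100 steps computed alike whose labelled atoms bear over 0.10 e less charge, signs aside, at the transition state, acetonitrile in the conductor-like model lowers the barrier in 31, raises it in 32 and leaves it about the same in 37: this step belongs to the 37 with about the same barrier; in SMD acetonitrile raises this step's barrier.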